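Let's start with what is on the board: `C[C:3]#[C:6][CH2:8][O:5][S:9]c1ccccc1>>C[C:3](=[C:6]=[CH2:8])[S@:9](c1ccccc1)=[O:5]`. C3 carries a methyl group and shares the triple bond with C6. C8 is a methylene joined to C6 and to O5, O5 is bound to S9, and S9 carries a phenyl ring.

As drawn, from left to right, this step is a [2,3]-sigmatropic rearrangement of a propargylic sulfenate to an allenyl sulfoxide.

So C3-S9 forms and C8-O5 breaks. As drawn, C3-C6 goes from a triple to a double bond, C6-C8 rises to a double bond, and O5-S9 rises to a double bond. The reacting atoms form a ring of five atoms at the transition state.

What would we expect from the drawing alone? The forecaster reasoned that the change from sulfenate to sulfoxide should govern the energy. It judged that trading the alkyne for the allene would be roughly a wash. It concluded that the step should be clearly exothermic. The forecaster expected the cyclic transition state to be easy to reach. It reasoned that sulfur would be a willing nucleophile toward C3 and that the carbon-oxygen bond would already be weak. It thought that bending the alkyne would add some cost. It concluded that the barrier should be easy to cross.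

Before any energy goes on the board, we fix the convention: unless something else is named, an energy here is an electronic energy at ωB97M-V/def2-TZVP on geometries from B3LYP-D3(BJ)/def2-SVP in the gas phase and a barrier is counted from the reactant at its lowest located minimum.

The calculation gives a barrier that comes to 24.3 kcal/mol above the reactant at its lowest located minimum, in electronic energy at ωB97M-V/def2-TZVP//B3LYP-D3(BJ)/def2-SVP in the gas phase. As for the height of this saddle point, the blind forecast of 13.0 kcal/mol for the barrier in electronic energy above the reactant at its lowest located minimum at ωB97M-V/def2-TZVP//B3LYP-D3(BJ)/def2-SVP in the gas phase came out 11.3 kcal/mol too low.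

Now we go through the kinds of energy, one at a time. With zero-point energy included, we write a barrier that comes to 22.6 kcal/mol above the reactant at its lowest located minimum, in electronic energy with zero-point energy at ωB97M-V/def2-TZVP//B3LYP-D3(BJ)/def2-SVP in the gas phase. Enthalpy is the next entry, with a barrier that comes to 22.3 kcal/mol above the reactant at its lowest located minimum, in enthalpy at ωB97M-V/def2-TZVP//B3LYP-D3(BJ)/def2-SVP in the gas phase. For free energy we begin with the harmonic treatment, which brings a barrier that comes to 24.2 kcal/mol above the reactant at its lowest located minimum, in free energy (harmonic, 1 atm) at ωB97M-V/def2-TZVP//B3LYP-D3(BJ)/def2-SVP in the gas phase. Handling the low modes after Grimme, we have a barrier that comes to 23.3 kcal/mol above the reactant at its lowest located minimum, in free energy (low modes after Grimme, 1 atm) at ωB97M-V/def2-TZVP//B3LYP-D3(BJ)/def2-SVP in the gas phase.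

The standard state of a free energy for dissolved species fixes the reference concentration at which each species is counted, a molar scale in place of the pressure of a gas.

On that scale the harmonic treatment has a barrier that comes to 24.2 kcal/mol above the reactant at its lowest located minimum, in free energy (harmonic, 1 M) at ωB97M-V/def2-TZVP//B3LYP-D3(BJ)/def2-SVP in the gas phase. The Grimme treatment of the low modes has a barrier that comes to 23.3 kcal/mol above the reactant at its lowest located minimum, in free energy (low modes after Grimme, 1 M) at ωB97M-V/def2-TZVP//B3LYP-D3(BJ)/def2-SVP in the gas phase.

Now we hold the structures fixed and change the method. One set of structures, the saddle point and the minima on both sides as optimised at B3LYP-D3(BJ)/def2-SVP, gives a barrier in electronic energy above the reactant at its lowest located minimum in the gas phase of 22.6 kcal/mol at B3LYP-D3(BJ)/def2-SVP, 21.0 kcal/mol at B3LYP-D3(BJ)/6-31G(d), 29.7 kcal/mol at M06-2X/6-311+G(d,p), 30.6 kcal/mol at M06-2X/6-31G(d) and 24.3 kcal/mol at ωB97M-V/def2-TZVP. Taking these one at a time, going from B3LYP-D3(BJ)/def2-SVP to B3LYP-D3(BJ)/6-31G(d)//B3LYP-D3(BJ)/def2-SVP, in electronic energy in the gas phase, lowers the barrier, counted from the reactant at its lowest located minimum, by 1.6 kcal/mol. Next, going from B3LYP-D3(BJ)/def2-SVP to M06-2X/6-311+G(d,p)//B3LYP-D3(BJ)/def2-SVP, in electronic energy in the gas phase, raises the barrier, counted from the reactant at its lowest located minimum, by 7.1 kcal/mol. And going from B3LYP-D3(BJ)/def2-SVP to M06-2X/6-31G(d)//B3LYP-D3(BJ)/def2-SVP, in electronic energy in the gas phase, raises the barrier, counted from the reactant at its lowest located minimum, by 8.0 kcal/mol.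

Where does the step lead? We note a reaction energy that comes to 9.9 kcal/mol between the minima at the two ends of the path, in electronic energy at B3LYP-D3(BJ)/def2-SVP in the gas phase. We then write a reaction energy that comes to 1.0 kcal/mol between the minima at the two ends of the path, in electronic energy at ωB97M-V/def2-TZVP//B3LYP-D3(BJ)/def2-SVP in the gas phase. We also record a reaction energy that comes to -1.4 kcal/mol between the reactant and the product, each at its lowest located minimum, in electronic energy at ωB97M-V/def2-TZVP//B3LYP-D3(BJ)/def2-SVP in the gas phase. The blind forecast of -19.0 kcal/mol for the reaction energy in electronic energy between the reactant and the product, each at its lowest located minimum at ωB97M-V/def2-TZVP//B3LYP-D3(BJ)/def2-SVP in the gas phase came out 17.6 kcal/mol too low.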